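`C[Si](C)(C)C[C@H:5](C)[C:6](=O)[CH:2]=[N+:7]=[N-:9]`

The carbonyl carbon C6 of the diazo ketone `C[Si](C)(C)C[C@H:5](C)[C:6](=O)[CH:2]=[N+:7]=[N-:9]` stands between two groups: on one side the diazo carbon C2, on the other the stereocentre C5. C2 bears one hydrogen and the nitrogen N7, and N7 is joined to the terminal nitrogen N9; as drawn, N7 carries a formal positive charge and N9 a formal negative charge. C5 bears one hydrogen, a methyl group and a methylene group. That methylene group is joined to a silicon atom with three methyl groups, which places the silicon two bonds from C5. Besides C5 and C2, C6 bears its carbonyl oxygen. The reaction as drawn is `C[Si](C)(C)C[C@H:5](C)[C:6](=O)[CH:2]=[N+:7]=[N-:9]>>C[Si](C)(C)C[C@H:5](C)[CH:2]=[C:6]=O.[N:7]#[N:9]`. As drawn, from left to right, this step is a Wolff rearrangement.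

Two bonds break in this step. C2-N7 breaks, and the two nitrogen atoms leave as dinitrogen `[N:7]#[N:9]`, in which N7-N9 is drawn as a triple bond and neither atom bears a formal charge. C5-C6 breaks as well, and the new bond C5-C2 forms, so the stereocentre passes from the carbonyl carbon to the diazo carbon. The hydrogen, the methyl group and the silicon-bearing methylene group stay on C5, and the drawn configuration there is retained, with C2 in the position that C6 held. C6-C2 rises to a double bond. The organic product `C[Si](C)(C)C[C@H:5](C)[CH:2]=[C:6]=O` is a ketene: C6 now bears a double bond to C2 and a double bond to oxygen, and C2 bears C5 and its hydrogen.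

Barriers from the reactant at its lowest located minimum, in electronic energy, in the gas phase, on geometries optimised at B3LYP-D3(BJ)/def2-SVP. 47.2 kcal/mol at B3LYP/def2-SVP, 47.0 kcal/mol at B3LYP-D3(BJ)/def2-SVP: this step's barrier moves by -0.2 kcal/mol between the two. In its class, 101 steps computed alike, the same change comes to 0.0 kcal/mol in the median and to between -0.7 kcal/mol and +0.8 kcal/mol in eight of ten: this step lies inside that span. A small median move, 0.0 kcal/mol: what counts on a next step of this class computed alike is the allowance, 0.8 kcal/mol around the barrier at B3LYP/def2-SVP with the median added: it held in eight of ten or more of these steps. For this step the sum is 47.2 kcal/mol and the barrier at B3LYP-D3(BJ)/def2-SVP 47.0 kcal/mol: 0.2 kcal/mol apart, within the allowance; without the median added the miss is 0.2 kcal/mol; this step is one of the 101 steps counted. With the geometries unchanged, a better level, ωB97M-V/def2-TZVP, gives this step a barrier of 38.9 kcal/mol.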